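In `COCc1cccc([C:2]#[N+:1][S-:4])c1.C[CH:9]=[CH2:3]>>COCc1cccc([C:2]2=[N:1][S:4][CH2:3][C@H:9]2C)c1`, C2 carries a benzene ring with a methoxymethyl group at the meta position, N1 stands next to C2 with a formal positive charge, and S4 ends the chain with a formal negative charge. On the alkene, C9 bears a methyl group and C3 is a methylene end. The new bonds C2-C9 and S4-C3 close a five-membered ring of C2, N1, S4, C3 and C9, C2-N1 drops from a triple to a double bond, and C9-C3 drops to a single bond.

As drawn, from left to right, this step is a 1,3-dipolar cycloaddition of a nitrile sulfide to an alkene.

The forecaster reasoned that nitrile sulfides were reactive dipoles that add readily to ordinary alkenes. The methyl group on C9 should add only a little cost. The aryl group on C2 should delay the addition slightly. The remote methoxymethyl group should have almost no electronic effect. For the energy of the whole step, the forecaster reasoned that a high-energy dipole would release a great deal on closing the ring. The carbon-sulfur bond should be a weaker gain than a carbon-oxygen bond would be. The five-membered ring should also offset part of the release.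

For the numbers that follow, barriers are counted from the separated molecules; unless something else is named they are given in electronic energy, in the gas phase, at ωB97M-V/def2-TZVP//B3LYP-D3(BJ)/def2-SVP. The calculation finds a barrier of 10.2 kcal/mol in electronic energy above the separated molecules at ωB97M-V/def2-TZVP//B3LYP-D3(BJ)/def2-SVP in the gas phase. The blind forecast of 12.0 kcal/mol for the barrier in electronic energy above the separated molecules at ωB97M-V/def2-TZVP//B3LYP-D3(BJ)/def2-SVP in the gas phase came out 1.8 kcal/mol too high, which counts as a hit.

Zero-point energy enters next, as a barrier of 11.3 kcal/mol in electronic energy with zero-point energy above the separated molecules at ωB97M-V/def2-TZVP//B3LYP-D3(BJ)/def2-SVP in the gas phase. For enthalpy the count is a barrier of 10.8 kcal/mol in enthalpy above the separated molecules at ωB97M-V/def2-TZVP//B3LYP-D3(BJ)/def2-SVP in the gas phase. Free energy in the harmonic treatment brings a barrier of 23.8 kcal/mol in free energy (harmonic, 1 atm) above the separated molecules at ωB97M-V/def2-TZVP//B3LYP-D3(BJ)/def2-SVP in the gas phase. The low modes after Grimme give a barrier of 24.3 kcal/mol in free energy (low modes after Grimme, 1 atm) above the separated molecules at ωB97M-V/def2-TZVP//B3LYP-D3(BJ)/def2-SVP in the gas phase. The standard state of a free energy for dissolved molecules is a concentration of unit molarity, where the values above refer to a fixed pressure. On the molar scale the harmonic treatment gives a barrier of 21.9 kcal/mol in free energy (harmonic, 1 M) above the separated molecules at ωB97M-V/def2-TZVP//B3LYP-D3(BJ)/def2-SVP in the gas phase. The Grimme treatment on that scale gives a barrier of 22.4 kcal/mol in free energy (low modes after Grimme, 1 M) above the separated molecules at ωB97M-V/def2-TZVP//B3LYP-D3(BJ)/def2-SVP in the gas phase.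

The count can also begin at the minimum that the two partners form at the reactant end of the path. From that zero the saddle point stands at a barrier of 16.3 kcal/mol in electronic energy above the complex of the two partners at ωB97M-V/def2-TZVP//B3LYP-D3(BJ)/def2-SVP in the gas phase. Free energy from the same zero comes to a barrier of 18.6 kcal/mol in free energy (harmonic, 1 atm) above the complex of the two partners at ωB97M-V/def2-TZVP//B3LYP-D3(BJ)/def2-SVP in the gas phase. Counted from the complex of the two partners the barrier in electronic energy at B3LYP-D3(BJ)/def2-SVP in the gas phase is 8.1 kcal/mol higher than counted from the separated molecules. One caution: in a basis of this size each partner borrows the other's basis functions once the two are close, which lowers the complex and the transition state by a few kcal/mol against the separated molecules (basis-set superposition).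

The path ends in the ring. The two minima show a reaction energy in electronic energy between the minima at the two ends of the path at ωB97M-V/def2-TZVP//B3LYP-D3(BJ)/def2-SVP in the gas phase that comes to -46.1 kcal/mol. The same minima also show a reaction energy in electronic energy between the minima at the two ends of the path at B3LYP-D3(BJ)/def2-SVP in the gas phase that comes to -36.1 kcal/mol. The two sides have a reaction energy in electronic energy between the separate, relaxed molecules of the two sides at ωB97M-V/def2-TZVP//B3LYP-D3(BJ)/def2-SVP in the gas phase that comes to -52.1 kcal/mol. The blind forecast of -48.0 kcal/mol for the reaction energy in electronic energy between the separate, relaxed molecules of the two sides at ωB97M-V/def2-TZVP//B3LYP-D3(BJ)/def2-SVP in the gas phase came out 4.1 kcal/mol too high.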